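`N#[C:8][C:9](N)=[C:6](O)[OH:7]`

The ring of four reacting atoms at the saddle point, C6, O7, C8 and C9, belongs to the step `N#[C:8][C:9](N)=[C:6](O)[OH:7]>>N[C:9]#[C:6]O.N#[C:8][OH:7]`. What changes in this step is this: a carbon-oxygen bond forms, a carbon-carbon bond breaks, a carbon-oxygen bond breaks and a carbon-carbon double bond becomes a triple bond; the class of this step holds steps that start from one molecule, taken from a public data set and computed anew, that share one pattern of such changes with it. Membership goes by the changing bonds and by which of them share an atom, not by what else the molecule bears; the largest member has 10 non-hydrogen atoms. The reactant, `N#[C:8][C:9](N)=[C:6](O)[OH:7]`, is a single open-chain molecule built on the double bond between C6 and C9. C9 carries an amino group and the cyano group, whose carbon is C8. C6 carries two hydroxyl groups, and the oxygen of one of them is O7, which bears one hydrogen. In the reactant O7 and C8 are attached to the two opposite ends of the double bond. Every species in the step is neutral as drawn. O7-C8 forms as a new bond. C9-C8 breaks, which detaches the cyano carbon from C9. C6-O7 breaks, which detaches O7 from C6. C6-C9 rises to a triple bond. One reactant molecule gives two product molecules. One product, `N[C:9]#[C:6]O`, is an alkyne: its new triple bond joins C9, which bears the amino group, and C6, which bears the remaining hydroxyl group. In the other product, `N#[C:8][OH:7]`, C8 bears the nitrile nitrogen and the hydroxyl oxygen O7. Measured from the minimum at the reactant end of the path, the two barriers share one level, B3LYP-D3(BJ)/def2-SVP, which also gave geometries and harmonic frequencies; the gas counts as ideal, 1 atm, 298.15 K; in this class one molecule passes through the saddle point. To the electronic barrier are added the changes in zero-point energy and thermal enthalpy and the entropy term, which is minus the temperature times the change in entropy. This step's barrier: 88.4 kcal/mol in electronic energy, 86.7 kcal/mol in free energy; the correction is -1.7 kcal/mol. The class is counted over 78 steps: their median correction is -3.0 kcal/mol, and four in five of them fall between -4.5 kcal/mol and -2.0 kcal/mol; the step told here lies over that range. An estimate for a further step of the class: its electronic barrier with 3.0 kcal/mol taken off, give or take 1.5 kcal/mol; at least four counted steps in five bear that out. The rule's answer for this step is 85.4 kcal/mol, the calculated barrier 86.7 kcal/mol; they part by 1.3 kcal/mol: inside the margin; the margin is the greater distance from the median to an end of the range, so a step past the end nearer the median may still fall inside it.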